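`c1coc([N+:5]([CH-:7][CH:8]=[CH2:2])=[CH2:4])c1`

Start with what sits on the reacting atoms in the drawing: a furan ring on N5, a methylene end as C4, and a vinyl group on C7, in `c1coc([N+:5]([CH-:7][CH:8]=[CH2:2])=[CH2:4])c1>>c1coc([N:5]2[CH:7]=[CH:8][CH2:2][CH2:4]2)c1`.

The step drawn here, read from left to right, is a 1,5-electrocyclisation of a C-vinyl azomethine ylide.

Note to self on the left side. The furan ring is bonded to N5 through the ring carbon next to the ring oxygen, and it stays as drawn on both sides of the arrow. In the reactant N5 bears the formal positive charge and has three neighbours: that furan carbon, C4 through a double bond, and C7 through a single bond. C7 bears the formal negative charge and one hydrogen. C7 is joined to C8, and C8 carries one hydrogen and a double bond to C2, the methylene end of the vinyl group. C4 and C2 each bear two hydrogens and no substituent. The open chain runs C4, N5, C7, C8, C2, with C4 and C2 as its two ends, and the molecule as a whole is neutral.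

Now the changes. The one new bond is C4-C2, and it closes a five-membered ring of N5 and four carbons. No bond breaks. Three others change order: C7-C8 rises to a double bond, N5-C4 drops to a single bond, and C8-C2 drops to a single bond. The product has no formal charges: N5 is a neutral ring nitrogen bearing the furan ring, C7 and C8 are the ring's alkene carbons with one hydrogen each, and C4 and C2 are ring methylene groups.

Counted from the reactant at its lowest located minimum: electronic energies, gas phase, geometries from B3LYP-D3(BJ)/def2-SVP throughout.

This step's barrier is 7.3 kcal/mol at M06-2X/def2-TZVP and 5.6 kcal/mol at ωB97M-V/def2-TZVP: it moves by -1.7 kcal/mol.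

Eight of ten of the 93 steps of its class computed alike show a move between -2.4 kcal/mol and -1.4 kcal/mol, with a median of -1.6 kcal/mol: this step lies inside that span.

In eight of ten or more of these steps the class's median, added to the barrier at M06-2X/def2-TZVP, gave the barrier at ωB97M-V/def2-TZVP to within 0.8 kcal/mol: on a next step of the class computed alike allow for that much.

On this step itself 7.3 kcal/mol with the median added gives 5.7 kcal/mol, 0.1 kcal/mol from the 5.6 kcal/mol at ωB97M-V/def2-TZVP: within that allowance; taken as it is, the barrier at M06-2X/def2-TZVP misses that at ωB97M-V/def2-TZVP by 1.7 kcal/mol; this step is itself among the 93 steps counted.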